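`C/[CH:7]=[CH:9]/[CH2:1][O:4][C:5]#[N:6]`

N6-C7 has to be made and O4-C1 has to be broken to get from the left side to the right side of `C/[CH:7]=[CH:9]/[CH2:1][O:4][C:5]#[N:6]>>C[C@@H:7]([CH:9]=[CH2:1])[N:6]=[C:5]=[O:4]`. As drawn, from left to right, this step is a [3,3]-sigmatropic rearrangement of an allylic cyanate or thiocyanate to an isocyanate or isothiocyanate. The starting material is an open chain with a cyanate end. A methyl group sits on C7, which carries one hydrogen and is double-bonded to C9. C9 also carries one hydrogen and is joined to the methylene carbon C1, and C1 holds O4. O4 is bonded to C5, and C5 is triple-bonded to the terminal nitrogen N6. The methyl group and C1 are drawn trans across the C9-C7 double bond. No charges are drawn, and neither molecule holds a ring. The chain that reacts runs C7, C9, C1, O4, C5, N6, and the new bond joins its two ends. N6 bonds to the alkene carbon that is not joined to C1. Four further bonds change order. C5-O4 rises to a double bond, and N6-C5 drops from a triple to a double bond. C1-C9 rises to a double bond, and C9-C7 drops to a single bond. At the saddle point these six atoms form a ring. New in the product are a terminal alkene with a methylene end at C1 and an isocyanate group on C7. C7 now bears the methyl group, one hydrogen, C9 and N6, and it is a stereocentre, drawn as one hand. Counted from the reactant at its lowest located minimum: electronic energies, gas phase, geometries from B3LYP-D3(BJ)/def2-SVP throughout. From B3LYP/def2-SVP to B3LYP-D3(BJ)/def2-SVP this step's barrier goes from 15.5 kcal/mol to 13.3 kcal/mol: by -2.2 kcal/mol. In its class, 165 steps computed alike, the same change comes to -1.8 kcal/mol in the median and to between -2.7 kcal/mol and -0.8 kcal/mol in eight of ten: this step lies inside that span. A next step of this class computed alike: its barrier at B3LYP/def2-SVP plus the class's median, give or take 1.0 kcal/mol, is what to expect at B3LYP-D3(BJ)/def2-SVP: it held in eight of ten or more of these steps. On this step itself 15.5 kcal/mol with the median added gives 13.7 kcal/mol, 0.4 kcal/mol from the 13.3 kcal/mol at B3LYP-D3(BJ)/def2-SVP: within that allowance.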